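What happens to the atoms in this step, reading from one side of the drawing to the other?

Start with the groups at the reacting atoms in `Fc1ccccc1[C:2]#[N+:7][S-:5].C[CH:3]=[CH2:1]>>C[C@H:3]1[C:2](c2ccccc2F)=[N:7][S:5][CH2:1]1`: C2 carries a fluorophenyl ring, with the fluorine on the ring carbon adjacent to the one attached to C2; C3 carries a methyl group; C1 is a methylene end.

As drawn, from left to right, this step is a 1,3-dipolar cycloaddition of a nitrile sulfide to an alkene.

One reactant, `Fc1ccccc1[C:2]#[N+:7][S-:5]`, contains an open chain in which C2 is triple-bonded to N7, with a formal positive charge on N7 and a formal negative charge on S5. The other, `[CH2:1]=[CH:3]C`, is propene, whose C3-C1 is a double bond. The product side holds one molecule, `C[C@@H]1CSN=C1c1ccccc1F`, with a five-membered ring containing one sulfur and one nitrogen.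

The new bonds are C2-C3 and S5-C1: the aryl-bearing carbon joins the methyl-bearing carbon, and the sulfur joins the methylene end. No atom pair comes apart on the product side. C3-C1 drops to a single bond. C2-N7 drops to a double bond. The formal charges on N7 and S5 are gone from the drawing, and C3 is a stereocentre in the product as drawn.

Throughout this class two molecules become one; a single level serves throughout, B3LYP-D3(BJ)/def2-SVP in the gas phase, for geometries and harmonic frequencies too; both reaction energies are taken between the separate, relaxed molecules of the two sides, the reactant side's energy being taken off the product side's; each species counts as an ideal gas at 1 atm, 298.15 K.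

The electronic reaction energy of this step, -44.6 kcal/mol, becomes -26.6 kcal/mol in free energy: the correction amounts to +18.0 kcal/mol.

Two molecules end as one, so free motion has turned into vibration: the entropy term alone comes to +15.1 kcal/mol; the rest of the correction, +2.9 kcal/mol, is zero-point energy and thermal enthalpy.

Whatever the class, over 22,021 computed steps in which two molecules become one, the largest with 28 non-hydrogen atoms, the middle one of the corrections is +18.1 kcal/mol; four in five stay between +16.1 kcal/mol and +19.7 kcal/mol; for a step whose class is not counted, that gives: electronic reaction energy plus 18.1 kcal/mol, margin 2.0 kcal/mol. That margin comes from the classes counted, most of them cycloadditions, and does not hold for every class: many steps that join two molecules add only about 15 kcal/mol.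

In this one class 792 steps are counted: median correction +17.5 kcal/mol, four fifths of them between +16.2 kcal/mol and +18.8 kcal/mol; the step told here stands inside that range.

The reaction energy in free energy of a further step of this class is estimated by its electronic reaction energy plus 17.5 kcal/mol, the margin being 1.3 kcal/mol, as far as that range reaches from the median; neither margin says how accurate a reaction energy is at this level: each measures the spread of the correction.

On this step, by the count of molecules alone, -44.6 kcal/mol plus 18.1 kcal/mol gives -26.5 kcal/mol, 0.1 kcal/mol from the computed -26.6 kcal/mol: inside the count's margin of 2.0 kcal/mol.

The class's rule, worked likewise: -44.6 kcal/mol plus 17.5 kcal/mol gives -27.1 kcal/mol, 0.5 kcal/mol from the computed -26.6 kcal/mol, inside the class's margin of 1.3 kcal/mol; here the coarser rule comes nearer. With the geometries unchanged, a better level, ωB97M-V/def2-TZVP, gives this step an electronic reaction energy of -52.3 kcal/mol.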